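Look at what sits on the reacting atoms in `[CH:5]#[N+:7][NH-:3].C[CH:9]=[O:4]>>C[C@@H:9]1[NH:3][N:7]=[CH:5][O:4]1`. The step drawn here, read from left to right, is a 1,3-dipolar cycloaddition of a nitrile imine to a carbonyl group. The left-hand molecule `[CH:5]#[N+:7][NH-:3]` is the nitrile imine: C5 carries one hydrogen and nothing else, N3 carries one hydrogen and the formal negative charge, and N7 between them, with the formal positive charge, is triple-bonded to C5. Its partner `C[CH:9]=[O:4]` is acetaldehyde: the carbonyl carbon C9 carries a methyl group and a hydrogen, and O4 is the carbonyl oxygen. The product `C[C@@H:9]1[NH:3][N:7]=[CH:5][O:4]1` is a neutral ring of five atoms: one oxygen, two nitrogens and two carbons. C5-O4 forms at one end of the dipole, and N3-C9 forms at the other. O4-C9 drops to a single bond, and C5-N7 drops to a double bond. The formal charges on N7 and N3 are gone. C9 is now a stereocentre bearing the methyl group, a hydrogen, O4 and N3. The comparison is of electronic energies in the gas phase; by reaction energy is meant the difference between the separate, relaxed molecules of the two sides; only the level of the energy changes: the geometries are those of B3LYP-D3(BJ)/def2-SVP. For this step the calculation gives a reaction energy of -50.7 kcal/mol at B3LYP-D3(BJ)/def2-SVP and of -56.8 kcal/mol at ωB97M-V/def2-TZVP: the reaction energy shifts by -6.1 kcal/mol. Over 67 counted steps of this class, the same change of level shifts the reaction energy by -5.9 kcal/mol in the median, by -7.6 kcal/mol to -4.9 kcal/mol in eight of ten; this step is among those counted and lies inside that span. For a further step of this class, the estimate of the reaction energy at ωB97M-V/def2-TZVP is the value at B3LYP-D3(BJ)/def2-SVP less 5.9 kcal/mol, give or take 1.7 kcal/mol, as far as that span reaches from the median; such a margin covers the move from one level to the other and says nothing of the error left at the second. For this step the rule yields -50.7 kcal/mol less 5.9 kcal/mol, that is -56.6 kcal/mol; at ωB97M-V/def2-TZVP the calculation gives -56.8 kcal/mol; the difference, 0.2 kcal/mol, is inside the margin.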